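`CO[C:9]([O:8][CH2:5][C:4](c1cccc(Cl)c1)=[CH2:7])=[S:3]>>CO[C:9](=[O:8])[S:3][CH2:7][C:4](c1cccc(Cl)c1)=[CH2:5]`

`CO[C:9]([O:8][CH2:5][C:4](c1ccccc1)=[CH2:7])=[S:3]>>CO[C:9](=[O:8])[S:3][CH2:7][C:4](c1ccccc1)=[CH2:5]`

As drawn, from left to right, either reaction is a [3,3] rearrangement of an O-allylic thiono compound to the S-allylic thiolo compound, drawn as one step.

Both the 3-chlorophenyl member and the phenyl member carry the same working end. C9 holds a methoxy group, a double bond to S3 and a single bond to O8. From O8 a chain runs to the methylene C5 and on to C4, and C4 is double-bonded to the end methylene C7.

In both reactions S3-C7 forms and O8-C5 breaks, in the same step. C9-O8 rises to a double bond, S3-C9 drops to a single bond, C4-C7 drops to a single bond and C5-C4 rises to a double bond. The atoms S3, C9, O8, C5, C4 and C7 make up the ring of six reacting atoms.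

The one change lies in the aromatic ring on C4. The phenyl member has a plain benzene ring there. The 3-chlorophenyl member has the same ring with a chlorine at the meta position, counted from the ring carbon bonded to C4. C4 keeps its three neighbours, C5, C7 and that ring carbon; C5 and C7, the atoms where a bond breaks and a bond forms, stand next to it. The chlorine stands on the ring, outside the six reacting atoms.

Each product is an isomer of its starting molecule. C9 is now a carbonyl carbon bearing the methoxy group and S3, S3 is bonded to the methylene C7, and C5 is the end methylene of the alkene on C4, which still bears the aromatic ring.

A gap is called only where it is larger than 1.0 kcal/mol; the zero of both barriers is the reactant at its lowest located minimum; no structure is optimised anew for either level: the geometries are those of B3LYP-D3(BJ)/def2-SVP; electronic energy and the gas phase apply to every barrier here.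

At M06-2X/def2-TZVP, the 3-chlorophenyl member has a barrier of 31.8 kcal/mol and the phenyl member one of 33.1 kcal/mol: the two lie 1.3 kcal/mol apart, and the 3-chlorophenyl member has the lower barrier.

At ωB97M-V/def2-TZVP the calculation gives 30.6 kcal/mol for the 3-chlorophenyl member and 31.4 kcal/mol for the phenyl member; at 0.8 kcal/mol apart the two are too close to call.

The 3-chlorophenyl member's barrier moves by -1.2 kcal/mol from M06-2X/def2-TZVP to ωB97M-V/def2-TZVP, the phenyl member's by -1.7 kcal/mol; with its sign, as the phenyl member's barrier less the 3-chlorophenyl member's, the gap reads +1.3 kcal/mol and then +0.8 kcal/mol: a move of 0.5 kcal/mol.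

Taking the counted pairs of the class together, 143 pairs of 121 reactions, the same change of level moves a barrier by 1.2 kcal/mol in the median and a pair's gap by 0.2 kcal/mol, sizes without sign; eight of ten gaps move by 0.4 kcal/mol or less; the order that is called at M06-2X/def2-TZVP, in 80 pairs, stands at ωB97M-V/def2-TZVP in 73, is turned round in none and is too close to call in 7; the count takes in this pair too.

With a further pair of the class in view, the gap at M06-2X/def2-TZVP stands for the gap at ωB97M-V/def2-TZVP, give or take 0.4 kcal/mol in eight cases of ten; the barriers themselves move at least twice as far: 1.2 kcal/mol in the median against 0.2 kcal/mol; these numbers leave aside how near either level comes to the truth.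

The gap of this pair moves by 0.5 kcal/mol, which lies beyond the 0.4 kcal/mol that covers eight cases of ten; the 3-chlorophenyl member has the lower barrier at M06-2X/def2-TZVP; at ωB97M-V/def2-TZVP the two are too close to call.

How often such an estimate holds was counted on some computed cases of the class; for further cases it may hold less often.

Each member's transition state is a chair; the boat paths are not compared here.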